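`C/[C:1](=[N:8]\c1ccc(Br)cc1)[O:4][c:5]1ccccc1`

The question is how high the barrier of this step is and which number that word stands for. On the left, C1 carries a methyl group, a double bond to N8 and a single bond to O4. N8 carries a para-bromophenyl ring, and O4 carries a phenyl ring through C5. The reaction as drawn is `C/[C:1](=[N:8]\c1ccc(Br)cc1)[O:4][c:5]1ccccc1>>C[C:1]([N:8](c1ccc(Br)cc1)[c:5]1ccccc1)=[O:4]`. The step drawn here, read from left to right, is a Chapman rearrangement. C5-N8 forms and C5-O4 breaks. O4-C1 rises to a double bond, and C1-N8 drops to a single bond.

The forecaster pictured a transition state in which the nitrogen lone pair would attack C5 within a cyclic arrangement of C1, N8, C5 and O4. It judged that such a geometry would be costly. It reasoned that the phenyl ring would have no electron-withdrawing group to take up the negative charge of that attack. It reasoned that the para-bromophenyl ring would draw on the nitrogen lone pair. The forecaster concluded that all of this would weigh on the barrier. The forecaster argued that the product side should be favoured. It reasoned that an amide would gain more from delocalizing the nitrogen lone pair into the carbonyl than an imidate would gain from its oxygen lone pair. It assumed that a carbon-oxygen double bond would be the stronger one. The forecaster expected the two aryl groups on nitrogen to offset some of that gain.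

The level is ωB97M-V/def2-TZVP//B3LYP-D3(BJ)/def2-SVP in the gas phase and the energies are given in electronic energy, unless something else is named; a barrier is counted from the reactant at its lowest located minimum. The saddle point stands at a barrier of 43.6 kcal/mol in electronic energy above the reactant at its lowest located minimum at ωB97M-V/def2-TZVP//B3LYP-D3(BJ)/def2-SVP in the gas phase. The blind forecast of 40.0 kcal/mol for the barrier in electronic energy above the reactant at its lowest located minimum at ωB97M-V/def2-TZVP//B3LYP-D3(BJ)/def2-SVP in the gas phase came out 3.6 kcal/mol too low.

The first rung of the ladder is a barrier of 41.9 kcal/mol in electronic energy with zero-point energy above the reactant at its lowest located minimum at ωB97M-V/def2-TZVP//B3LYP-D3(BJ)/def2-SVP in the gas phase. Next comes a barrier of 41.8 kcal/mol in enthalpy above the reactant at its lowest located minimum at ωB97M-V/def2-TZVP//B3LYP-D3(BJ)/def2-SVP in the gas phase. The ladder continues with a barrier of 42.8 kcal/mol in free energy (harmonic, 1 atm) above the reactant at its lowest located minimum at ωB97M-V/def2-TZVP//B3LYP-D3(BJ)/def2-SVP in the gas phase. The treatment of the low modes then gives a barrier of 42.2 kcal/mol in free energy (low modes after Grimme, 1 atm) above the reactant at its lowest located minimum at ωB97M-V/def2-TZVP//B3LYP-D3(BJ)/def2-SVP in the gas phase.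

The standard state of a free energy is the fixed pressure or concentration of the species to which that free energy refers. The concentration scale brings a barrier of 42.8 kcal/mol in free energy (harmonic, 1 M) above the reactant at its lowest located minimum at ωB97M-V/def2-TZVP//B3LYP-D3(BJ)/def2-SVP in the gas phase. With the low modes treated as before, the calculation has a barrier of 42.2 kcal/mol in free energy (low modes after Grimme, 1 M) above the reactant at its lowest located minimum at ωB97M-V/def2-TZVP//B3LYP-D3(BJ)/def2-SVP in the gas phase.

One molecule stands on the left, so no complex of two partners enters the count. The minimum at the reactant end of the path is a starting point of its own, and the calculation places there a barrier of 43.6 kcal/mol in electronic energy above the minimum at the reactant end of the path at ωB97M-V/def2-TZVP//B3LYP-D3(BJ)/def2-SVP in the gas phase.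

The path ends with a -14.1 kcal/mol reaction energy in electronic energy between the minima at the two ends of the path at ωB97M-V/def2-TZVP//B3LYP-D3(BJ)/def2-SVP in the gas phase. The geometry level gives a -15.3 kcal/mol reaction energy in electronic energy between the minima at the two ends of the path at B3LYP-D3(BJ)/def2-SVP in the gas phase. The separate molecules give a -14.6 kcal/mol reaction energy in electronic energy between the separate, relaxed molecules of the two sides at ωB97M-V/def2-TZVP//B3LYP-D3(BJ)/def2-SVP in the gas phase. The blind forecast of -17.0 kcal/mol for the reaction energy in electronic energy between the separate, relaxed molecules of the two sides at ωB97M-V/def2-TZVP//B3LYP-D3(BJ)/def2-SVP in the gas phase came out 2.4 kcal/mol too low.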